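To the forecaster, the step was a shift of the acetyl group from one terminus of a three-carbon unit to the other. The reactant is `C=[C:8]([C:7](C)=O)/[CH:4]=[CH:2]\N`. The product is `C=[C:8]=[CH:4][CH:2](N)[C:7](C)=O`. In the reactant the acetyl carbon C7 is bonded to C8, and the amino group stands on C2. In the product C7 is bonded to C2, and C8 is the middle carbon of an allene. Between the two pictures C7-C2 forms and C7-C8 breaks. The drawn single bond C8-C4 rises to a double bond, and the drawn double bond C4-C2 drops to a single bond. The four reacting atoms C7, C8, C4 and C2 form a ring of four atoms at the transition state.

The forecaster reasoned that the amino group feeds electron density toward C2, mistaking that atom for the nucleophilic carbon, which in this enamine is C4. From that mistaken premise it reasoned that the donation should favour attack of the acetyl carbon at C2 and should give the transition state polar character. The forecaster expected this polar help to bring down the cost of a migration through a four-atom ring. The forecaster argued that the allene gives up the conjugation of the reactant, so the product should lie above the reactant. From that the forecaster inferred that the transition state would be late. The forming bond was expected to be the shorter of the two at the saddle point, and the breaking bond was expected to be stretched beyond it.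

The geometry of the saddle point comes before any energy. For the migrating carbon the calculation gives 2.03 Å for C7-C2 and 1.96 Å for C7-C8 at the transition state. A word on definitions is needed here: by bond order is meant the Wiberg bond order in the IAO basis, by charge the IAO charge, at B3LYP-D3(BJ)/def2-SVP on the data set's geometries. The calculation assigns to the two bonds of the migrating carbon a C7-C2 bond order of 0.41 at the transition state and a C7-C8 bond order of 0.46. On how far each has come: C7-C2 stands at 44% of its change in bond order, and C7-C8 stands at 54% of its change in bond order. As a mean over both, the two forming and breaking bonds have made 49% of their change in bond order on average. Within the carbon chain the calculation gives a C8-C4 bond order of 1.62 and a C4-C2 bond order of 1.19. The question of polar character is one of charges, for which the calculation gives 0.30 e on C7, -0.01 e on C8 and 0.00 e on C2.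

The energies need a convention: unless something else is named, an energy here is an electronic energy at B3LYP-D3/TZVP in the gas phase, and a barrier is counted from the reactant as the data set optimised it on its own. The RGD1 data set gives the energies, at B3LYP-D3/TZVP; ours, on the set's geometries, are the bond orders and charges, at B3LYP-D3(BJ)/def2-SVP; the set assigned the saddle point to this reaction with a trained classifier, and it reports no path followed from it at a DFT level. For the forward direction the calculation gives a barrier in electronic energy at B3LYP-D3/TZVP in the gas phase (above the reactant as the data set optimised it on its own) that comes to 75.7 kcal/mol. Between the two sides it gives an 18.7 kcal/mol reaction energy in electronic energy at B3LYP-D3/TZVP in the gas phase (between the molecules of the two sides, each as the data set optimised it on its own). For the way back it gives a 57.0 kcal/mol reverse barrier in electronic energy at B3LYP-D3/TZVP in the gas phase (above the product as the data set optimised it on its own).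

The verdicts come item by item. On the forming bond: the blind forecast of 2.08 Å for C7-C2 at the transition state was 0.05 Å too long, which counts as a hit. On the breaking bond: the forecast of 2.25 Å for C7-C8 was 0.29 Å too long. On the position of the saddle point: the blind forecast that the transition state would be late does not hold: the saddle point is central. On the barrier: the blind forecast of 38.0 kcal/mol for the barrier in electronic energy at B3LYP-D3/TZVP in the gas phase (above the reactant as the data set optimised it on its own) was 37.7 kcal/mol too low.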